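A: What the forecaster could see were the structures, the bonds that change, the level, the medium and the question; what it could not see was any number of the calculation.

B: Then draw the step for me.

A: `OC[C@H]1O[C@@H](n2c(=O)[n:8]c3c(cc(CCCCCC)s3)c2)C[C@@H]1O.C[CH2:6][Br:3]>>O1[C@@H](n2c([n+:8]([CH2:6]C)c3sc(cc3c2)CCCCCC)=O)C[C@H](O)[C@H]1CO.[Br-:3]` As drawn, the step is an SN2 attack on an alkyl halide by a pyridine-type ring nitrogen.

B: Which bonds are in play?

A: In the drawn structures N8-C6 forms and C6-Br3 breaks. The neutral substrate and the bromoethane give a cation and bromide.

B: What did the forecaster make of N8?

A: The forecaster judged N8 a fairly poor nucleophile because it sits next to the ring carbonyl, which it thought withdraws electron density. The forecaster reasoned that donation from the other ring nitrogen and the polarisable fused rings would leave N8 not wholly deactivated.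

B: And the electrophile, and the charges?

A: It thought the methyl group on C6 would slow the attack somewhat. The forecaster reasoned that a neutral pair turning into two ions would make the transition state costly, with only the attraction inside the ion pair to offset that.

B: What did it conclude about the two bonds?

A: The forecaster reasoned that a weak nucleophile in an uphill reaction would leave the carbon-bromine bond stretched well beyond its normal length. It expected bromide to be substantially departing, and it expected the forming nitrogen-carbon bond to be clearly longer than a finished bond. It guessed a figure for the barrier and one for each length.

B: Now the calculation. What stands behind it?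

A: The origin of the energies and geometries is OrbMol v2, which is a neural network potential. Energies are gas-phase free energy (Grimme's treatment of low modes, 1 atm and 298 K), counted from the complex of the two partners, unless noted.

B: How high is the climb?

A: The step has a barrier that comes to 34.7 kcal/mol. The blind guess of 33.0 kcal/mol for the barrier turned out 1.7 kcal/mol too low. One initial conformer underlies the barrier.

B: How far have the bonds come at the saddle point?

A: Charges and Wiberg bond orders were taken from GFN2-xTB. Computed, the two bonds stand at a bond order of 0.40 for N8-C6 at the saddle point and a bond order of 0.44 for C6-Br3.

B: Lengths, then. Take the bond that breaks.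

A: The optimised structures place C6-Br3 at 1.96 Å in the path's first minimum and C6-Br3 at 2.59 Å in the transition state. The forecast of 2.55 Å for C6-Br3 ended up 0.04 Å too short.

B: And N8-C6?

A: The calculation locates N8-C6 at 1.47 Å at the end of the path and N8-C6 at 1.94 Å at the transition state. The forecast of 1.95 Å for N8-C6 was 0.01 Å too long. The potential imitates ωB97M-V/def2-TZVPD.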